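The question is how high the barrier of this step is, and what that number depends on: `C/[N+:5]([CH2-:3])=[CH:2]/[C:7](C)=[O:9].CO[C:10]#[CH:6]>>CO[C:10]1=[CH:6][CH2:3][N:5](C)[C@H:2]1[C:7](C)=[O:9]`.

In the first reactant, N5 carries a formal positive charge, a methyl group, the methylene end C3 with its formal negative charge, and a double bond to C2. C2 carries an acetyl group, with C7 as its carbonyl carbon and O9 as its oxygen. In the second reactant, a methoxy group sits on C10 of the triple bond, and C6 is the terminal carbon. C2-C10 and C3-C6 are the two bonds that form. The product holds a five-membered ring with one nitrogen.

As drawn, from left to right, this step is a 1,3-dipolar cycloaddition of an azomethine ylide to an alkyne.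

The forecaster reasoned that the acetyl group would draw density from the ylide and make it less reactive. It reasoned that C2 would be the electrophilic end and C3 the nucleophilic end. The forecaster thought that the methoxy group would push density onto C6 and leave C10 as the electrophilic site. Joining C2 to C10 and C3 to C6 would then be an electronically mismatched pairing that should raise the barrier. The forecaster also expected some repulsion between O9 and the methoxy oxygen in the s-cis transition state. For the energy of the whole step, the forecaster reasoned that two new sigma bonds should outweigh the loss of one alkyne pi bond and the delocalized ylide. It reasoned that the acetyl stabilization of the ylide and the enol ether conjugation of the product would partly cancel.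

Here the level is ωB97M-V/def2-TZVP//B3LYP-D3(BJ)/def2-SVP in the gas phase, energies are told in electronic energy and a barrier is measured from the separated molecules, save where something else is named.

How high is the saddle point? The calculation gives a 4.9 kcal/mol barrier in electronic energy above the separated molecules at ωB97M-V/def2-TZVP//B3LYP-D3(BJ)/def2-SVP in the gas phase. The blind forecast of 14.0 kcal/mol for the barrier in electronic energy above the separated molecules at ωB97M-V/def2-TZVP//B3LYP-D3(BJ)/def2-SVP in the gas phase proved 9.1 kcal/mol too high.

The same geometries then go to other levels. With the saddle point and the minima on both sides kept as optimised at B3LYP-D3(BJ)/def2-SVP, the barrier in electronic energy above the separated molecules in the gas phase comes to 2.0 kcal/mol at B3LYP-D3(BJ)/def2-SVP, 2.2 kcal/mol at M06-2X/6-31G(d), 6.0 kcal/mol at ωB97X-D/6-311+G(d,p), 7.4 kcal/mol at ωB97X-D/def2-TZVP and 4.9 kcal/mol at ωB97M-V/def2-TZVP. Taking the shifts in turn, with B3LYP-D3(BJ)/def2-SVP as the reference, M06-2X/6-31G(d)//B3LYP-D3(BJ)/def2-SVP moves the barrier, counted from the separated molecules, by no more than 0.2 kcal/mol, in electronic energy in the gas phase: the two values count as about the same. Next in the series, with B3LYP-D3(BJ)/def2-SVP as the reference, ωB97X-D/6-311+G(d,p)//B3LYP-D3(BJ)/def2-SVP gives a barrier, counted from the separated molecules, that is 4.0 kcal/mol higher, in electronic energy in the gas phase. Third of the shifts, with B3LYP-D3(BJ)/def2-SVP as the reference, ωB97X-D/def2-TZVP//B3LYP-D3(BJ)/def2-SVP gives a barrier, counted from the separated molecules, that is 5.4 kcal/mol higher, in electronic energy in the gas phase.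

The surroundings of the molecules are the last thing varied. Going from the gas phase to the SMD (solvation model based on density) continuum model of toluene at B3LYP-D3(BJ)/def2-SVP, in electronic energy, raises the barrier, counted from the separated molecules, by 1.3 kcal/mol, and going from the gas phase to a conductor-like polarizable continuum model of toluene at B3LYP-D3(BJ)/def2-SVP, in electronic energy, raises the barrier, counted from the separated molecules, by 1.8 kcal/mol. For the second medium, going from the gas phase to the SMD (solvation model based on density) continuum model of acetonitrile at B3LYP-D3(BJ)/def2-SVP, in electronic energy, raises the barrier, counted from the separated molecules, by 2.5 kcal/mol, and going from the gas phase to a conductor-like polarizable continuum model of acetonitrile at B3LYP-D3(BJ)/def2-SVP, in electronic energy, raises the barrier, counted from the separated molecules, by 3.3 kcal/mol.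

Where the step leads is the final question. The calculation finds a reaction energy of -79.6 kcal/mol in electronic energy between the separate, relaxed molecules of the two sides at ωB97M-V/def2-TZVP//B3LYP-D3(BJ)/def2-SVP in the gas phase. The blind forecast of -58.0 kcal/mol for the reaction energy in electronic energy between the separate, relaxed molecules of the two sides at ωB97M-V/def2-TZVP//B3LYP-D3(BJ)/def2-SVP in the gas phase proved 21.6 kcal/mol too high. The path has a reaction energy of -72.5 kcal/mol in electronic energy between the minima at the two ends of the path at ωB97M-V/def2-TZVP//B3LYP-D3(BJ)/def2-SVP in the gas phase. The geometry's own level has a reaction energy of -67.3 kcal/mol in electronic energy between the minima at the two ends of the path at B3LYP-D3(BJ)/def2-SVP in the gas phase.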